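`CC(C)(C)[C@@H:3]([F:1])[CH2:4][SiH3:7]>>CC(C)(C)[CH:3]=[CH2:4].[F:1][SiH3:7]`

`c1cc([C@@H:3]([F:1])[CH2:4][SiH3:7])ccn1>>[F:1][SiH3:7].c1cc([CH:3]=[CH2:4])ccn1`

As drawn, from left to right, either reaction is a four-centre beta-elimination of a 2-substituted ethylsilane.

The single change between the two structures is the group on C3: the tert-butyl member carries a tert-butyl group there, and the 4-pyridyl member carries a 4-pyridyl group. The rest of the two reactants is the same, a two-carbon chain in which C3 bears F1 and one hydrogen, while C4, a methylene carbon, bears the silyl group through Si7. The tert-butyl group is a quaternary carbon with three methyl groups. The 4-pyridyl group is a six-membered ring with one nitrogen atom, joined to the chain through the ring carbon opposite that nitrogen. In both reactions one bond forms and two bonds break: Si7-F1 forms, while Si7-C4 and C3-F1 break. In the same step, C4-C3 rises to a double bond. The changed group thus sits on a reacting atom, C3, and stays bonded to it from reactant to product. The products are fluorosilane, with Si7 carrying F1 and three hydrogens, and a terminal alkene, with C4 as its methylene end and the tert-butyl or 4-pyridyl group on C3.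

No lower barrier is named where the two lie within 1.0 kcal/mol; every barrier below is an electronic energy at B3LYP-D3(BJ)/def2-SVP; the two barriers have the same kind of zero: the reactant at its lowest located minimum; both media use one set of geometries, optimised in the gas phase.

In the gas phase one finds a barrier of 32.2 kcal/mol for the tert-butyl member and of 33.5 kcal/mol for the 4-pyridyl member: the tert-butyl member has the lower barrier, by 1.3 kcal/mol.

In a conductor-like polarizable continuum model of toluene, the tert-butyl member has a barrier of 30.5 kcal/mol and the 4-pyridyl member one of 32.0 kcal/mol; between the two lies a gap of 1.5 kcal/mol, the tert-butyl member being the lower.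

With the change of medium the tert-butyl member's barrier moves by -1.7 kcal/mol and the 4-pyridyl member's by -1.5 kcal/mol; the 4-pyridyl member's barrier less the tert-butyl member's makes a gap of +1.3 kcal/mol before the change and of +1.5 kcal/mol after, a move of 0.2 kcal/mol.

For the 174 pairs counted in this class, which 131 reactions make up, barriers move by 1.5 kcal/mol in the median, gaps by 0.5 kcal/mol, each taken without its sign; in eight of ten pairs the gap moves by 1.1 kcal/mol at most; the order that is called in the gas phase, in 141 pairs, stands in the conductor-like model of toluene in 131, is turned round in none and is too close to call in 10; the count takes in this pair too.

Where a further pair of the class comes in, the gap in the conductor-like model of toluene is usually found within 1.1 kcal/mol of the gap in the gas phase; a barrier by itself moves by 1.5 kcal/mol in the median, at least twice as far as a gap (0.5 kcal/mol); what is counted is what the change of medium does to a pair's gap, not the error of the continuum model.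

Here the gap moves by 0.2 kcal/mol, which is within the allowance of 1.1 kcal/mol; the pair's order holds: the tert-butyl member has the lower barrier in the gas phase and in the conductor-like model of toluene.

How often such an estimate holds was counted on some computed cases of the class; for further cases it may hold less often.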